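Problem as set: for `O[CH:4]=[O:3].CC(C)[CH:2]([OH:1])[CH3:8]>>CC(C)[CH:2]=[O:1].O[CH:4]([OH:3])[CH3:8]`, how high is the barrier, and which of C8-C2 and C4-C8 is further along at the transition state? Give the answer in the following convention. The saddle point and the energies are the RGD1 data set's: electronic energies at B3LYP-D3/TZVP in the gas phase, each side as the set optimised it, each molecule on its own. The set assigned the saddle point to this reaction with a trained classifier and reports no path followed from it at a DFT level. Bond orders (Wiberg, IAO basis) and IAO charges are ours, at B3LYP-D3(BJ)/def2-SVP on the set's geometries.

Solution. Read the structures first. In the reactants the methyl carbon C8 is bonded to the carbinol carbon C2, and H1 is bonded to O1. In the products C8 is bonded to C4 of the former acid, and the former H1 is bonded to O3. So C4-C8 forms, O3-H1 forms, C8-C2 breaks and H1-O1 breaks. C2-O1 rises to a double bond and C4-O3 drops to a single bond. The reacting atoms close a ring of six at the saddle point.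

What to expect for the height? The forecaster reasoned that a saturated carbon moved between two carbons should be much harder to shift than a hydrogen. It pictured the methyl carbon with two partial bonds and poor overlap to both partners, and it expected a correspondingly raised barrier. It also expected C8 to lie distant from both carbons. The forecaster thought that O3 would turn basic and pull H1 over, so that H1-O1 should be clearly stretched.

Now the energies. For the climb the calculation gives a 65.6 kcal/mol barrier above the separate reactants. The blind forecast of 85.0 kcal/mol for the barrier was 19.4 kcal/mol too high. Between the two sides there is a 9.5 kcal/mol reaction energy. The way back has a reverse barrier above the separate products that comes to 56.1 kcal/mol.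

Next the geometry of the ring. The optimised saddle point has lengths of 2.16 Å for C4-C8 and 1.30 Å for O3-H1 and 2.38 Å for C8-C2 and 1.11 Å for H1-O1 at the transition state. On the methyl acceptor side: the forecast of 2.10 Å for C4-C8 was 0.06 Å too short, which counts as a hit. As for the proton, the forecast of 1.25 Å for H1-O1 was 0.14 Å too long, which counts as a hit.

Last question, the two bonds to C8. In shares of bond-order change, C8-C2 has made 65% of its change in bond order, and C4-C8 has made 44% of its change in bond order. At the transition state, C4-C8 is less advanced than C8-C2.

In short: a barrier of 65.6 kcal/mol above the separate reactants at B3LYP-D3/TZVP; C8-C2 further along than C4-C8 at the transition state.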